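`COC(=O)[C:2]1=[CH:3][CH:9]=[CH:4]C1.c1coc([CH:1]=[O:7])n1`

What does swapping the ethyl group on C2 of a cyclopentadiene for a methoxycarbonyl group do to its cycloaddition with an aldehyde? Take the reaction of the methoxycarbonyl member, with labels on the reacting atoms: `COC(=O)[C:2]1=[CH:3][CH:9]=[CH:4]C1.c1coc([CH:1]=[O:7])n1>>COC(=O)[C@@:2]12C[C@@H:4]([CH:9]=[CH:3]1)[O:7][C@H:1]2c1ncco1`. The ethyl member starts from `CCC1=CC=CC1` and meets the same aldehyde, `O=Cc1ncco1`.

Read the drawing with me. Two bonds form: C2-C1 joins the ring carbon C2 to the aldehyde carbon C1, and C4-O7 joins the other end of the diene to the aldehyde oxygen. What becomes of the old bonds? C1-O7 drops to a single bond, C2-C3 and C9-C4 drop to single bonds, and C3-C9 rises to a double bond.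

Where does the change sit? Right on C2, an atom that gains a bond. Now put your questions on the board. How high is the barrier in each member? How long is each new bond at the transition state? What charge sits on each reacting atom? Where does each reaction end?

Start with the energy: what follows is electronic energy at ωB97M-V/def2-TZVP on geometries from B3LYP-D3(BJ)/def2-SVP in the gas phase, with each barrier counted from the separated molecules, wherever nothing else is named. The calculation finds that going from the ethyl member to the methoxycarbonyl member raises the barrier in electronic energy above the separated molecules at ωB97M-V/def2-TZVP//B3LYP-D3(BJ)/def2-SVP in the gas phase by 1.5 kcal/mol, from 15.4 kcal/mol to 16.9 kcal/mol.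

Now go to the transition states. Where on the path do they stand? The transition state is central in both members. Which bond do you look at now? The group stands on C2. The bond to take up is C2-C1. Side by side, C2-C1 at the transition state of the ethyl member, 2.03 Å, is shorter than that bond at the transition state of the methoxycarbonyl member, 2.13 Å. Then turn to the other end of the diene, where C4-O7 at the transition state of the methoxycarbonyl member, 1.83 Å, is shorter than that bond at the transition state of the ethyl member, 1.95 Å.

And the charges? The bond orders are of Wiberg's kind, in the IAO basis and the charges are IAO charges, at B3LYP-D3(BJ)/def2-SVP. Begin at the carbon that carries the group, where the charge on C2 at the transition state of the methoxycarbonyl member, -0.05 e, is more negative than that at the transition state of the ethyl member, 0.03 e. At the other end of the diene, the charge on C4 at the transition state of the ethyl member, 0.02 e, is more negative than that at the transition state of the methoxycarbonyl member, 0.05 e. On the aldehyde, the charge on C1 at the transition state of the ethyl member, 0.10 e, and that at the transition state of the methoxycarbonyl member, 0.11 e, are about the same, and the charge on O7 at the transition state of the methoxycarbonyl member, -0.41 e, is more positive than that at the transition state of the ethyl member, -0.44 e.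

Where does each reaction end? As computed, the reaction energy in electronic energy between the separate, relaxed molecules of the two sides at ωB97M-V/def2-TZVP//B3LYP-D3(BJ)/def2-SVP in the gas phase for the methoxycarbonyl member, -9.6 kcal/mol, is higher than that for the ethyl member, -13.4 kcal/mol.

Does the C2-C1 distance at the transition state go along with the barrier here?

In this pair the lower barrier in electronic energy above the separated molecules at ωB97M-V/def2-TZVP//B3LYP-D3(BJ)/def2-SVP in the gas phase goes with the shorter C2-C1 distance at the transition state.

Finally, back to the barrier. In the calculation, the barrier in electronic energy above the separated molecules at B3LYP-D3(BJ)/def2-SVP in the gas phase for the ethyl member, 12.7 kcal/mol, and that for the methoxycarbonyl member, 13.5 kcal/mol, are about the same.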